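`N#C[C@H:2]([F:5])[CH2:8][SiH3:3]`

I start with the drawing. C2 carries the cyano group and F5. Its neighbour C8 is a methylene end, and C8 carries the silyl group through Si3. So fluorine and silicon stand on adjacent carbons.

Here is the step: `N#C[C@H:2]([F:5])[CH2:8][SiH3:3]>>N#C[CH:2]=[CH2:8].[F:5][SiH3:3]`.

As drawn, from left to right, this step is a four-centre beta-elimination of a 2-substituted ethylsilane.

I count the changes as drawn. Two bonds break: Si3-C8 and C2-F5. One bond forms: Si3-F5. C8-C2 rises to a double bond. The products are two separate molecules.

Now I ask how high the climb is. The forecaster reasoned that the cyclic transition state would cost energy. It reasoned that fluorine would be a poor leaving group from carbon. It expected the cyano group on C2 to disfavour positive character at that carbon, and it expected the silicon on C8 to help stabilise that character.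

Then I ask which way the step runs. The forecaster reasoned that the silicon-fluorine bond and the new pi bond would outweigh the two bonds lost. It expected conjugation with the cyano group to add to that gain.

I need a reference for the energies. What follows is electronic energy at ωB97M-V/def2-TZVP on geometries from B3LYP-D3(BJ)/def2-SVP in the gas phase wherever nothing else is named, with each barrier counted from the reactant at its lowest located minimum.

For the climb, the calculation gives a 35.7 kcal/mol barrier in electronic energy above the reactant at its lowest located minimum at ωB97M-V/def2-TZVP//B3LYP-D3(BJ)/def2-SVP in the gas phase.

The blind forecast of 35.0 kcal/mol for the barrier in electronic energy above the reactant at its lowest located minimum at ωB97M-V/def2-TZVP//B3LYP-D3(BJ)/def2-SVP in the gas phase came out 0.7 kcal/mol too low, which counts as a hit.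

Now I go through the kinds of energy, one at a time. With the vibrational zero point included, I get a 34.3 kcal/mol barrier in electronic energy with zero-point energy above the reactant at its lowest located minimum at ωB97M-V/def2-TZVP//B3LYP-D3(BJ)/def2-SVP in the gas phase. Next comes a 34.1 kcal/mol barrier in enthalpy above the reactant at its lowest located minimum at ωB97M-V/def2-TZVP//B3LYP-D3(BJ)/def2-SVP in the gas phase. Free energy is the next kind, and here I have a 34.7 kcal/mol barrier in free energy (harmonic, 1 atm) above the reactant at its lowest located minimum at ωB97M-V/def2-TZVP//B3LYP-D3(BJ)/def2-SVP in the gas phase. Changing how the low modes are treated gives a 34.6 kcal/mol barrier in free energy (low modes after Grimme, 1 atm) above the reactant at its lowest located minimum at ωB97M-V/def2-TZVP//B3LYP-D3(BJ)/def2-SVP in the gas phase.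

A standard state is the fixed concentration of each dissolved species to which a free energy refers. On the molar standard state, I find a 34.7 kcal/mol barrier in free energy (harmonic, 1 M) above the reactant at its lowest located minimum at ωB97M-V/def2-TZVP//B3LYP-D3(BJ)/def2-SVP in the gas phase. With the low modes treated as before, that state gives a 34.6 kcal/mol barrier in free energy (low modes after Grimme, 1 M) above the reactant at its lowest located minimum at ωB97M-V/def2-TZVP//B3LYP-D3(BJ)/def2-SVP in the gas phase.

Now I keep the geometries and change the level. The barrier in electronic energy above the reactant at its lowest located minimum in the gas phase, always with the saddle point and the minima on both sides as optimised at B3LYP-D3(BJ)/def2-SVP, comes to 36.1 kcal/mol at B3LYP-D3(BJ)/def2-SVP, 40.4 kcal/mol at M06-2X/6-31G(d), 39.0 kcal/mol at M06-2X/def2-TZVP and 35.7 kcal/mol at ωB97M-V/def2-TZVP.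

I take each shift in turn. In electronic energy in the gas phase, the change from B3LYP-D3(BJ)/def2-SVP to M06-2X/6-31G(d)//B3LYP-D3(BJ)/def2-SVP raises the barrier, counted from the reactant at its lowest located minimum, by 4.3 kcal/mol. In electronic energy in the gas phase, the change from B3LYP-D3(BJ)/def2-SVP to M06-2X/def2-TZVP//B3LYP-D3(BJ)/def2-SVP raises the barrier, counted from the reactant at its lowest located minimum, by 2.9 kcal/mol.

Last, I look at where the step leads. The path ends with a -21.3 kcal/mol reaction energy in electronic energy between the minima at the two ends of the path at ωB97M-V/def2-TZVP//B3LYP-D3(BJ)/def2-SVP in the gas phase. The geometry's own level gives a -17.9 kcal/mol reaction energy in electronic energy between the minima at the two ends of the path at B3LYP-D3(BJ)/def2-SVP in the gas phase. The separated products give a -18.8 kcal/mol reaction energy in electronic energy between the separate, relaxed molecules of the two sides at ωB97M-V/def2-TZVP//B3LYP-D3(BJ)/def2-SVP in the gas phase.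

The blind forecast of -15.0 kcal/mol for the reaction energy in electronic energy between the separate, relaxed molecules of the two sides at ωB97M-V/def2-TZVP//B3LYP-D3(BJ)/def2-SVP in the gas phase came out 3.8 kcal/mol too high.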